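Start with the drawing, and keep your eye on the atoms that carry labels: `CC(=O)c1ccc(/[C:4](=[CH:7]/[CH:3]=[N:5]/C)[CH3:8])cc1>>CC(=O)c1ccc([C:4](/[CH:7]=[CH:3]\[NH:5]C)=[CH2:8])cc1`. Which groups sit on the reacting atoms? On the left, C8 is a methyl carbon, and it carries H8. C8 hangs on C4, which also bears a benzene ring with an acetyl group in the para position. C4 is double-bonded to C7, C7 is singly bonded to C3, and C3 is double-bonded to N5, which carries a methyl group of its own. Now look at the right side. The former H8 sits on N5, so H8-N5 forms and H8-C8 breaks. Along the chain, C8-C4 rises to a double bond, C4-C7 drops to a single bond, C7-C3 rises to a double bond and C3-N5 drops to a single bond. As drawn, from left to right, this step is a [1,5] sigmatropic shift of hydrogen from a methyl group, cis to the imine carbon and facing the lone pair of nitrogen, to the nitrogen of a 1-azadiene, giving a dienamine.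

You have the saddle point of this step and the minima on both sides as optimised at B3LYP-D3(BJ)/def2-SVP in the gas phase; every other level you meet here is a single point on those geometries. What is open, then? How high is the barrier at each level, and how far does the number differ from level to level? Unless something else is named, barriers are counted from the reactant at its lowest located minimum and given in electronic energy, in the gas phase, at B3LYP-D3(BJ)/def2-SVP.

Take the shifts before the barriers. Change the basis set alone, and from B3LYP-D3(BJ)/def2-SVP to B3LYP-D3(BJ)/def2-TZVP//B3LYP-D3(BJ)/def2-SVP the barrier, counted from the reactant at its lowest located minimum, rises by 1.5 kcal/mol; both barriers are in electronic energy in the gas phase. Next, staying in the same family of levels, from B3LYP-D3(BJ)/def2-SVP to B3LYP/6-31G(d)//B3LYP-D3(BJ)/def2-SVP the barrier, counted from the reactant at its lowest located minimum, rises by 4.1 kcal/mol; both barriers are in electronic energy in the gas phase. Now swap the functional and keep the basis set of the geometry's own level: from B3LYP-D3(BJ)/def2-SVP to ωB97X-D/def2-SVP//B3LYP-D3(BJ)/def2-SVP the barrier, counted from the reactant at its lowest located minimum, rises by 1.2 kcal/mol; both barriers are in electronic energy in the gas phase. With functional and basis set both swapped, from B3LYP-D3(BJ)/def2-SVP to ωB97X-D/6-311+G(d,p)//B3LYP-D3(BJ)/def2-SVP the barrier, counted from the reactant at its lowest located minimum, rises by 2.5 kcal/mol; both barriers are in electronic energy in the gas phase.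

And the barriers themselves? Your reference is a 24.6 kcal/mol barrier in electronic energy above the reactant at its lowest located minimum at B3LYP-D3(BJ)/def2-SVP in the gas phase. With the basis set alone changed, the calculation has a 26.1 kcal/mol barrier in electronic energy above the reactant at its lowest located minimum at B3LYP-D3(BJ)/def2-TZVP//B3LYP-D3(BJ)/def2-SVP in the gas phase. The next level in the family carries a 28.7 kcal/mol barrier in electronic energy above the reactant at its lowest located minimum at B3LYP/6-31G(d)//B3LYP-D3(BJ)/def2-SVP in the gas phase. The swapped functional on the same basis set has a 25.8 kcal/mol barrier in electronic energy above the reactant at its lowest located minimum at ωB97X-D/def2-SVP//B3LYP-D3(BJ)/def2-SVP in the gas phase. With both swapped, you read a 27.1 kcal/mol barrier in electronic energy above the reactant at its lowest located minimum at ωB97X-D/6-311+G(d,p)//B3LYP-D3(BJ)/def2-SVP in the gas phase.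

What about the two ends of the step? Take the reaction energies in the same order. The geometry's own level has a reaction energy of 2.2 kcal/mol in electronic energy between the reactant and the product, each at its lowest located minimum at B3LYP-D3(BJ)/def2-SVP in the gas phase. The change of basis set brings you a reaction energy of 2.0 kcal/mol in electronic energy between the reactant and the product, each at its lowest located minimum at B3LYP-D3(BJ)/def2-TZVP//B3LYP-D3(BJ)/def2-SVP in the gas phase. Next in the family stands a reaction energy of 7.8 kcal/mol in electronic energy between the reactant and the product, each at its lowest located minimum at B3LYP/6-31G(d)//B3LYP-D3(BJ)/def2-SVP in the gas phase. The swapped functional on the same basis set has a reaction energy of 1.5 kcal/mol in electronic energy between the reactant and the product, each at its lowest located minimum at ωB97X-D/def2-SVP//B3LYP-D3(BJ)/def2-SVP in the gas phase. With both swapped, you have a reaction energy of 1.4 kcal/mol in electronic energy between the reactant and the product, each at its lowest located minimum at ωB97X-D/6-311+G(d,p)//B3LYP-D3(BJ)/def2-SVP in the gas phase.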